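How high is the barrier for this step, `C[C:4](=[CH2:6])[O:9][CH2:3]/[CH:8]=[CH:2]/c1ccc([N+](=O)[O-])cc1>>C[C:4]([CH2:6][C@@H:2](c1ccc([N+](=O)[O-])cc1)[CH:8]=[CH2:3])=[O:9]`, and what does its transition state look like?

The forecaster thought the driving force should be large because a carbon-oxygen double bond replaces a carbon-carbon double bond. That thought came from the structures alone, so let us read them the same way, patiently.

The step drawn here, read from left to right, is a Claisen-type [3,3]-sigmatropic rearrangement of an allyl vinyl or allyl aryl ether, sulfide or amine.

Walk along the chain of the reactant. C6 is double-bonded to C4, which carries the methyl group. C4 is joined by a single bond to O9, O9 to C3, and C3 to C8. C8 is double-bonded to C2, which carries the para-nitrophenyl group. In the product, C6-C2 is a new bond and O9-C3 is lost. C4-O9 rises to a double bond, and C6-C4 drops to a single bond. C3-C8 rises to a double bond, and C8-C2 drops to a single bond. The reacting atoms form a ring of six atoms at the transition state, and the arrangement in question is a boat: those six atoms lie roughly as in the boat form of cyclohexane.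

Now follow the forecast. The forecaster reasoned that the aryl ring must give up part of its conjugation as C2 pyramidalizes, and that this should raise the barrier. It expected the boat to suffer eclipsing and a repulsion between C4 and C8. The forecaster expected the barrier to be a parent-type chair value plus that boat penalty. The forecaster argued that O9-C3 gains allylic stabilization, so the breaking bond should run somewhat ahead of the forming one. It expected C6-C2 to be noticeably longer than O9-C3 at the saddle point. The forecaster judged the geometry neither reactant-like nor product-like, because the partial bonds should be long and the step exothermic. It concluded that the transition state should be central.

Now we can open the calculation, starting with the climb. The setting, unless another is named: electronic energy, ωB97M-V/def2-TZVP//B3LYP-D3(BJ)/def2-SVP, the gas phase, with a barrier measured from the reactant at its lowest located minimum. The calculation gives a 36.3 kcal/mol barrier in electronic energy above the reactant at its lowest located minimum at ωB97M-V/def2-TZVP//B3LYP-D3(BJ)/def2-SVP in the gas phase. The blind forecast of 33.0 kcal/mol for the barrier in electronic energy above the reactant at its lowest located minimum at ωB97M-V/def2-TZVP//B3LYP-D3(BJ)/def2-SVP in the gas phase came out 3.3 kcal/mol too low.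

Next, the geometry of the saddle point, which has a single imaginary frequency of 382i cm-1. Take the breaking bond, with O9-C3 measuring 1.42 Å at the reactant end of the path. The optimised saddle point has O9-C3 measuring 2.00 Å at the transition state. The forecast of 1.95 Å for O9-C3 came out 0.05 Å too short, which counts as a hit.

Then the forming bond, where the computed structure has C6-C2 measuring 2.44 Å. The forecast of 2.30 Å for C6-C2 came out 0.14 Å too short, which counts as a hit. The path ends with C6-C2 measuring 1.56 Å at the product end of the path.

How far has each bond come at the top? Charges are IAO charges and bond orders are Wiberg bond orders in the IAO basis, at B3LYP-D3(BJ)/def2-SVP. The two bonds in question show a C6-C2 bond order of 0.27 at the transition state and an O9-C3 bond order of 0.36. The rest of the ring shows a C4-O9 bond order of 1.40 and a C3-C8 bond order of 1.45. Beside them stand a C6-C4 bond order of 1.47 and a C8-C2 bond order of 1.44.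

Look next at the atoms around the breaking bond. The oxygen appears as O9 with a charge of -0.34 e at the reactant end of the path, then as O9 with a charge of -0.43 e at the transition state. Its carbon partner appears as C3 with a charge of -0.04 e at the reactant end of the path, then as C3 with a charge of -0.13 e at the transition state.

The motion over the top tells its part as well. O9-C3 makes up 61% of the stretching of the two forming and breaking bonds in the imaginary mode, and C6-C2 makes up 39% of the stretching of the two forming and breaking bonds in the imaginary mode. The path has a synchronicity of 0.62 at the transition state. The path runs in one stage. Along the path O9-C3 changes before C6-C2. At the transition state, C6-C2 is less advanced than O9-C3.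

Finally, put the progress of each bond on one line. O9-C3 has made 62% of its change in bond order at the transition state, and C6-C2 has made 28% of its change in bond order. On average the two forming and breaking bonds stand at 45% of their change in bond order. The blind forecast that the transition state would be central holds: the saddle point is central.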